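I begin with the bonds that form and break. Here is the step. `[CoH:1]<-1(<-[CH:4](=[CH2:5]1)CN([C@H]1CCc2c1cccc2)C1=CC(c2c1cccc2)=O)(<-[C-:2]#[O+])(<-[C-]#[O+])<-[C-]#[O+]>>[Co:1](<-[C-]#[O+])(<-[C-:2]#[O+])([C@@H:4](CN(C1c2ccccc2C(C=1)=O)[C@H]1CCc2ccccc12)[CH3:5])<-[C-]#[O+]`. C5-H1 forms, and Co1-H1 and Co1-C5 pass into an agostic contact. An arrow in the drawing marks a ligand atom that lends electrons to the metal, and neighbouring carbons with arrows are held side-on as one unit. In kind, the step is an insertion of an alkene into a cobalt-hydrogen bond that gives the branched alkyl. What sits on the metal? At the start Co1 holds three carbon monoxide ligands. I also find hydride H1 and the alkene C4-C5, held side-on. C5 is the bare methylene end. C4 carries the aminomethyl arm. Its nitrogen holds an indanyl group and an indenone ring. Now the geometry around the metal. On Co1, C2 starts opposite H1, and at the end it stands beside H1. The alkene starts turned across the bond from Co1 to H1 and must line up on the way.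

Now the method. The origin of the geometries and energies is OrbMol v2, which is a neural network potential; OrbMol v2 was fitted to ωB97M-V/def2-TZVPD, and a small network taught at this level on similar steps corrected energies and geometries alike. The complex was taken as a singlet at all three points. This is a single step of the cycle, from a complex taken as formed. I write down the frame of the case. One arrangement of the ligands was computed. No other reactive group of the molecule was tested.

The forecaster had the drawing, the kind of step, the method and a note on the starting form, but no number. The forecaster judged that the strongly accepting carbonyls left the hydride weakly held and the alkene loose, and that the carbonyl at C2 pulled hard against H1 and primed it to move. It reasoned that part of the barrier came from lost back-donation while the alkene turned, not only from bond reorganisation. It saw easy access to C5, which carries no substituent, and expected the aminomethyl arm on C4 to cost some energy among the carbonyls, with the enaminone nitrogen too poor a donor and too remote to help. It expected an unsaturated alkyl eased by a side-on contact from the new C5-H1 bond, and a step only mildly uphill or near level. It pictured a tight saddle point, with H1 still near cobalt and a long but developing C5-H1 contact, and it judged the barrier modest.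

Now I turn to the calculation. Gas-phase electronic energy is meant, measured from the starting minimum. The step takes a climb of 9.0 kcal/mol to the saddle point. The barrier rests on one starting conformer. For the barrier the forecast stood at 9.5 kcal/mol, 0.5 kcal/mol too high. I look at the other end of the path. The end lies at -0.3 kcal/mol against the start, which counts as level. I add a note here. The electronic energies hold no zero-point energy, and a hydrogen moves in this step.

Then the lengths. I follow the hydrogen first. C5-H1 goes from 1.66 Å at the saddle point to 1.17 Å at the end. The guess of 1.70 Å for C5-H1 in the transition structure lay 0.04 Å too long. Then the metal's side. Co1-H1 is 1.47 Å at the start, 1.49 Å in the transition structure and 1.74 Å at the end. The guess for Co1-H1 at the saddle, 1.54 Å, came out 0.05 Å too long. At the start Co1-C5 is 2.08 Å, at the saddle point 2.12 Å, at the end 2.21 Å. Now the rest of the frame. C4-C5 runs from 1.39 Å through 1.40 Å at the saddle point to 1.50 Å. Co1-C4 passes from 2.08 Å at the saddle to 1.97 Å at the end. At the start Co1-C2 is 1.84 Å, at the saddle point 1.78 Å, at the end 1.78 Å. The angle C4-Co1-H1 measures 90° at the saddle point. One last look at the product. Though it is not drawn, at the end H1 and C5 are still held by Co1, an agostic contact. The drawing fixed which carbon ends on cobalt, and the calculation did not choose it.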